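Let us put the structures on the board and read them slowly. The step as drawn is `C[C:1](/[CH:7]=[CH:5]/c1cccc(C(F)(F)F)c1)=[N+:9]=[N-:4]>>C[C:1]1=[CH:7][C@@H:5](c2cccc(C(F)(F)F)c2)[N:4]=[N:9]1`. On the left, C1 carries a methyl group and the diazo unit, with N9 next to it and N4 at the end of the chain. C1 is also joined to C7, and C7 is double-bonded to C5. C5 carries a hydrogen and a benzene ring with a trifluoromethyl group in the meta position. N9 bears the formal positive charge and N4 the formal negative one; on the right, both are neutral. There, N4 and C5 are bonded, and a five-membered ring closes through C1, C7, C5, N4 and N9. C5-N4 is the new bond. C5-C7 and C1-N9 drop to single bonds, and C7-C1 rises to a double bond. C1 keeps its methyl group, and C5 keeps its hydrogen and its benzene ring.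

As drawn, from left to right, this step is a 1,5-electrocyclisation of a vinyldiazo compound to a 3H-pyrazole.

We have the saddle point and the minima on both sides optimised at B3LYP-D3(BJ)/def2-SVP, in the gas phase. Every other level here is a single point on those structures. So what is open? How high is the barrier at each level? What does the reaction energy come to? And by how much does each barrier differ from the one at the level of the geometry?

Unless something else is named, barriers are counted from the minimum at the reactant end of the path and given in electronic energy, in the gas phase, at B3LYP-D3(BJ)/def2-SVP. At the geometry's own level, the calculation finds a barrier of 22.3 kcal/mol above the minimum at the reactant end of the path, in electronic energy at B3LYP-D3(BJ)/def2-SVP in the gas phase. We begin by changing the basis set alone, and on the same geometries we come to a barrier of 20.3 kcal/mol above the minimum at the reactant end of the path, in electronic energy at B3LYP-D3(BJ)/6-31G(d)//B3LYP-D3(BJ)/def2-SVP in the gas phase. Then we keep that basis set and change the functional, which yields a barrier of 24.3 kcal/mol above the minimum at the reactant end of the path, in electronic energy at M06-2X/6-31G(d)//B3LYP-D3(BJ)/def2-SVP in the gas phase. One more change of basis set brings us to a barrier of 25.8 kcal/mol above the minimum at the reactant end of the path, in electronic energy at M06-2X/def2-TZVP//B3LYP-D3(BJ)/def2-SVP in the gas phase.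

Now the other end of the path, the ring on the right against the open chain on the left. The geometry's own level has a -2.1 kcal/mol reaction energy between the minima at the two ends of the path, in electronic energy at B3LYP-D3(BJ)/def2-SVP in the gas phase. The change of basis set yields a -5.8 kcal/mol reaction energy between the minima at the two ends of the path, in electronic energy at B3LYP-D3(BJ)/6-31G(d)//B3LYP-D3(BJ)/def2-SVP in the gas phase. The change of functional brings a -10.4 kcal/mol reaction energy between the minima at the two ends of the path, in electronic energy at M06-2X/6-31G(d)//B3LYP-D3(BJ)/def2-SVP in the gas phase. The further change of basis set, on the same geometries, comes to a -7.6 kcal/mol reaction energy between the minima at the two ends of the path, in electronic energy at M06-2X/def2-TZVP//B3LYP-D3(BJ)/def2-SVP in the gas phase.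

Let us now set each barrier beside the one at the level of the geometry, taking the levels in the same order. For the change of basis set, from B3LYP-D3(BJ)/def2-SVP to B3LYP-D3(BJ)/6-31G(d)//B3LYP-D3(BJ)/def2-SVP the barrier, counted from the minimum at the reactant end of the path, falls by 2.0 kcal/mol; both barriers are in electronic energy in the gas phase. For the change of functional, from B3LYP-D3(BJ)/def2-SVP to M06-2X/6-31G(d)//B3LYP-D3(BJ)/def2-SVP the barrier, counted from the minimum at the reactant end of the path, rises by 2.0 kcal/mol; both barriers are in electronic energy in the gas phase. And for the further change of basis set, from B3LYP-D3(BJ)/def2-SVP to M06-2X/def2-TZVP//B3LYP-D3(BJ)/def2-SVP the barrier, counted from the minimum at the reactant end of the path, rises by 3.5 kcal/mol; both barriers are in electronic energy in the gas phase.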